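`C[C:1](=O)[NH:9][C@@H:3](O)[CH:8](C)C`

Study note, groups as drawn: an acetyl group sits on N9, and C3 next to it carries a hydroxyl, one hydrogen and the isopropyl group, attached through C8, in `C[C:1](=O)[NH:9][C@@H:3](O)[CH:8](C)C>>[H]/[N:9]=[CH:3]\O.C[C:1](=O)[CH:8](C)C`. A carbon-carbon bond forms, a carbon-carbon bond breaks, a carbon-nitrogen bond breaks and a carbon-nitrogen single bond becomes a double bond: this step and the other members of its class, steps that start from one molecule, taken from two public data sets and computed anew, share this pattern of bonds. Of a structure only the changing bonds, and which of them have an atom in common, decide on membership; 10 non-hydrogen atoms is the largest member's size.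

The reactant is one open-chain molecule, a secondary amide, with C1 as the carbonyl carbon of the acetyl group. N9 bears one hydrogen and links C1 to C3. C3 is the stereocentre of the drawing. The reacting atoms C1, N9, C3 and C8 make a chain in the reactant, with C1 and C8 at its two ends. At the saddle point they form a ring of four atoms. C8-C1 forms, C3-C8 breaks and N9-C1 breaks, all in the same step, and C3-N9 rises to a double bond. Two molecules come out. One is a ketone: C1 now bears the methyl, the carbonyl oxygen and C8, with the isopropyl group in place of nitrogen. The other holds the new double bond: N9 bears one hydrogen, and C3 bears the hydroxyl and one hydrogen.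

Both barriers are electronic energies in the gas phase, counted from the minimum at the reactant end of the path, on geometries from B3LYP-D3(BJ)/def2-SVP. This step's barrier is 93.7 kcal/mol at B3LYP/def2-SVP and 91.1 kcal/mol at B3LYP-D3(BJ)/def2-SVP: it moves by -2.6 kcal/mol. For that change the class's median is -0.6 kcal/mol over 162 steps computed alike; eight of ten lie between -1.7 kcal/mol and +0.2 kcal/mol; this step lies under the lower end of that span. The class moves by -0.6 kcal/mol in the median, by less than its allowance; on a single step the median may help or not; the barrier at B3LYP-D3(BJ)/def2-SVP of a next step computed alike is estimated by its barrier at B3LYP/def2-SVP with the class's median added, give or take 1.1 kcal/mol: eight of ten or more of the counted steps lay inside. Left as it stands, this step's 93.7 kcal/mol at B3LYP/def2-SVP lies 2.6 kcal/mol from its barrier at B3LYP-D3(BJ)/def2-SVP; once the median is added the distance is 2.0 kcal/mol (the sum: 93.1 kcal/mol): outside the allowance. This step belongs to the 162 steps counted.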